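`CC(=O)OC[C:1]1=[CH:9][CH:3]=[CH:6][C:2](C)(C)[S:5]1`

In the reactant C2 is saturated, carries two methyl groups and is bonded to S5 and to C6, while C1, the other ring neighbour of S5, carries the acetoxymethyl group and is double-bonded to C9. The reaction as drawn is `CC(=O)OC[C:1]1=[CH:9][CH:3]=[CH:6][C:2](C)(C)[S:5]1>>CC(=O)OC[C:1](/[CH:9]=[CH:3]\[CH:6]=[C:2](C)C)=[S:5]`. The step drawn here, read from left to right, is a six-electron ring opening of a 2H-thiopyran, in which the bond from sulfur to the saturated ring carbon breaks, to an open-chain thiocarbonyl compound with a cis middle double bond. S5-C2 breaks, S5-C1 rises to a double bond, C2-C6 and C3-C9 each rise to a double bond, and C6-C3 and C9-C1 each drop to a single bond.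

From the structures one would expect the new thiocarbonyl group to be the costly part of the change. The forecaster reasoned that this group was a poor pi bond compared with a carbon-carbon double bond. It argued that the open form would lose more in pi bonding than it gained (mistakenly, since the opening gains a pi bond at the cost of the S5-C2 sigma bond), and that conjugation with the diene would compensate only in part. The open chain should therefore lie above the ring. The forecaster thought that the weak carbon-sulfur bond and the two methyl groups on C2 would keep the barrier below that of an all-carbon ring. The barrier would still have to exceed the climb to the open chain.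

What follows is electronic energy at ωB97M-V/def2-TZVP on geometries from B3LYP-D3(BJ)/def2-SVP in the gas phase, with each barrier counted from the reactant at its lowest located minimum, wherever nothing else is named. The climb to the saddle point comes out as a 32.4 kcal/mol barrier above the reactant at its lowest located minimum, in electronic energy at ωB97M-V/def2-TZVP//B3LYP-D3(BJ)/def2-SVP in the gas phase. As for the height of the saddle point, the blind forecast of 29.0 kcal/mol for the barrier in electronic energy above the reactant at its lowest located minimum at ωB97M-V/def2-TZVP//B3LYP-D3(BJ)/def2-SVP in the gas phase was 3.4 kcal/mol too low.

The kinds of energy can now be taken in turn. Next comes a 31.0 kcal/mol barrier above the reactant at its lowest located minimum, in electronic energy with zero-point energy at ωB97M-V/def2-TZVP//B3LYP-D3(BJ)/def2-SVP in the gas phase. Enthalpy brings a 31.2 kcal/mol barrier above the reactant at its lowest located minimum, in enthalpy at ωB97M-V/def2-TZVP//B3LYP-D3(BJ)/def2-SVP in the gas phase. Free energy then gives a 30.4 kcal/mol barrier above the reactant at its lowest located minimum, in free energy (harmonic, 1 atm) at ωB97M-V/def2-TZVP//B3LYP-D3(BJ)/def2-SVP in the gas phase. The other standard state gives a 30.4 kcal/mol barrier above the reactant at its lowest located minimum, in free energy (harmonic, 1 M) at ωB97M-V/def2-TZVP//B3LYP-D3(BJ)/def2-SVP in the gas phase.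

The treatment of low modes after Grimme places the entropy of each vibration between that of a harmonic oscillator and that of a free rotor, the softer the vibration the closer to the rotor, while zero-point energy and enthalpy stay harmonic. This treatment gives a 30.6 kcal/mol barrier above the reactant at its lowest located minimum, in free energy (low modes after Grimme, 1 atm) at ωB97M-V/def2-TZVP//B3LYP-D3(BJ)/def2-SVP in the gas phase. With the other standard state the calculation has a 30.6 kcal/mol barrier above the reactant at its lowest located minimum, in free energy (low modes after Grimme, 1 M) at ωB97M-V/def2-TZVP//B3LYP-D3(BJ)/def2-SVP in the gas phase.

The electronic energy can also be taken from other functionals. Level after level on the same structures (the saddle point and the minima on both sides, from B3LYP-D3(BJ)/def2-SVP), the barrier in electronic energy above the reactant at its lowest located minimum in the gas phase reads 24.5 kcal/mol at B3LYP-D3(BJ)/def2-SVP, 30.0 kcal/mol at M06-2X/6-311+G(d,p), 29.4 kcal/mol at ωB97X-D/6-311+G(d,p) and 32.4 kcal/mol at ωB97M-V/def2-TZVP. Counted as shifts, with B3LYP-D3(BJ)/def2-SVP as the reference, M06-2X/6-311+G(d,p)//B3LYP-D3(BJ)/def2-SVP gives a barrier, counted from the reactant at its lowest located minimum, that is 5.5 kcal/mol higher, in electronic energy in the gas phase. Likewise, with B3LYP-D3(BJ)/def2-SVP as the reference, ωB97X-D/6-311+G(d,p)//B3LYP-D3(BJ)/def2-SVP gives a barrier, counted from the reactant at its lowest located minimum, that is 4.9 kcal/mol higher, in electronic energy in the gas phase.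

Continuum models of the surrounding medium come last. The barrier, counted from the reactant at its lowest located minimum, moves by 0.3 kcal/mol on the way from the gas phase into a conductor-like polarizable continuum model of toluene, at B3LYP-D3(BJ)/def2-SVP, in electronic energy: the two values count as about the same. The barrier, counted from the reactant at its lowest located minimum, moves by 0.6 kcal/mol on the way from the gas phase into the SMD (solvation model based on density) continuum model of toluene, at B3LYP-D3(BJ)/def2-SVP, in electronic energy: the two values count as about the same. The barrier, counted from the reactant at its lowest located minimum, moves by 0.7 kcal/mol on the way from the gas phase into a conductor-like polarizable continuum model of acetonitrile, at B3LYP-D3(BJ)/def2-SVP, in electronic energy: the two values count as about the same. The barrier, counted from the reactant at its lowest located minimum, moves by 0.9 kcal/mol on the way from the gas phase into the SMD (solvation model based on density) continuum model of acetonitrile, at B3LYP-D3(BJ)/def2-SVP, in electronic energy: the two values count as about the same.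

The step closes on a reaction energy of 21.6 kcal/mol between the minima at the two ends of the path, in electronic energy at ωB97M-V/def2-TZVP//B3LYP-D3(BJ)/def2-SVP in the gas phase. The calculation also has a reaction energy of 20.2 kcal/mol between the reactant and the product, each at its lowest located minimum, in electronic energy at ωB97M-V/def2-TZVP//B3LYP-D3(BJ)/def2-SVP in the gas phase. The blind forecast of 9.0 kcal/mol for the reaction energy in electronic energy between the reactant and the product, each at its lowest located minimum at ωB97M-V/def2-TZVP//B3LYP-D3(BJ)/def2-SVP in the gas phase was 11.2 kcal/mol too low.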